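I look at the drawing first: `C[CH:5]=[N+:2]=[N-:8].CCOC(=O)[CH:4]=[C:9](C)C>>CCOC(=O)[C@@H:4]1[C@H:5](C)[N:2]=[N:8][C:9]1(C)C`. C5 carries a methyl group and a hydrogen, and it is joined to N2. N8 is the terminal nitrogen. C4 carries the ester group and a hydrogen. C9 carries two methyl groups, and C4 and C9 share a double bond.

As drawn, from left to right, this step is a 1,3-dipolar cycloaddition of a diazo compound to an alkene.

Partner A is `C[CH:5]=[N+:2]=[N-:8]`, which bears N2, C5 and N8, and partner B is `CCOC(=O)[CH:4]=[C:9](C)C`, which bears C4 and C9.

I commit to the bookkeeping. Two bonds form: C5-C4 and N8-C9. C4-C9 drops to a single bond. C5-N2 drops to a single bond. The drawn product has a ring of five atoms.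

What should the structures lead me to picture? The forecaster reasoned that the diazo carbon would be the nucleophilic end. It reasoned that the alkene would prefer attack at C9, the carbon remote from the ester. The forecaster concluded that bonding C5 to C4 would work against that electronic match. It argued that N8 would also have to reach the carbon with the two methyl groups. The forecaster expected these two effects to raise the barrier. The forecaster expected the two forming bonds to differ. It judged that C5-C4 would be the bond further along, at the shorter distance. It reasoned that the methyl groups on C9 would hold N8-C9 back, and that this bond would stay long.

Now the saddle point. How long are the two forming bonds? The optimised structure has lengths of 2.31 Å for C5-C4 and 2.14 Å for N8-C9 at the transition state.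

The forecast of 2.20 Å for C5-C4 turned out 0.11 Å too short, which counts as a hit.

The forecast of 2.52 Å for N8-C9 turned out 0.38 Å too long.

Next I want a measure of progress. Charges are IAO charges and bond orders are Wiberg bond orders in the IAO basis, at B3LYP-D3(BJ)/def2-SVP.

The bond order of C5-C4 at the transition state, 0.31, and that of N8-C9, 0.35, are about the same.

The blind forecast that C5-C4 would be further along than N8-C9 at the transition state stays open: the calculation does not settle it.

For the two drawn double bonds I find C4-C9 with a bond order of 1.43 at the transition state and C5-N2 with a bond order of 1.30. Where does this point lie on the path? The two forming bonds have made 34% of their change in bond order on average, and the transition state is early. I also check the shape of the route: the path has a single stage.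

Which partner gives up electrons? Partner A has given up 0.12 e of charge at the transition state, and partner B has taken up 0.12 e of charge at the transition state. On the orbitals, the gap from the HOMO of partner B to the LUMO of partner A at B3LYP-D3(BJ)/def2-SVP, 5.9 eV, is larger than the gap from the HOMO of partner A to the LUMO of partner B at B3LYP-D3(BJ)/def2-SVP, 4.6 eV.

Now I need energies. What follows is electronic energy at ωB97M-V/def2-TZVP on geometries from B3LYP-D3(BJ)/def2-SVP in the gas phase, with each barrier counted from the separated molecules, wherever nothing else is named.

What does it cost to bend each partner into shape? The electronic distortion energy of partner B at B3LYP-D3(BJ)/def2-SVP in the gas phase, 9.2 kcal/mol, is smaller than that of partner A, 20.1 kcal/mol. Set against this stands an electronic interaction energy of -20.7 kcal/mol between the two distorted partners at the transition state at B3LYP-D3(BJ)/def2-SVP in the gas phase.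

How high is the climb? The calculation gives a 12.1 kcal/mol barrier above the separated molecules, in electronic energy at ωB97M-V/def2-TZVP//B3LYP-D3(BJ)/def2-SVP in the gas phase.

The blind forecast of 21.0 kcal/mol for the barrier in electronic energy above the separated molecules at ωB97M-V/def2-TZVP//B3LYP-D3(BJ)/def2-SVP in the gas phase turned out 8.9 kcal/mol too high.

Where does the step end? It closes with a reaction energy of -38.7 kcal/mol between the separate, relaxed molecules of the two sides, in electronic energy at ωB97M-V/def2-TZVP//B3LYP-D3(BJ)/def2-SVP in the gas phase.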